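What exactly is "the barrier" of this step, and how high is it?

Let us start with the drawing, before any energy: `O=[C:9]=[CH:4]F.CC(C)[CH:8]=[O:7]>>CC(C)[C@H:8]1[C@H:4](F)[C:9](=O)[O:7]1`. Fluorine sits on C4, which is double-bonded to C9, and C9 in turn carries the ketene oxygen. In the other molecule an isopropyl group sits on C8, which is double-bonded to O7. The product on the right holds a four-membered ring. Two bonds form, C4-C8 and C9-O7. C4-C9 drops to a single bond and C8-O7 drops to a single bond. The step drawn here, read from left to right, is a [2+2] cycloaddition of a ketene with a carbonyl compound to a beta-lactone.

Nothing so far needs a computer, and a forecaster working from these structures alone would reason like this. Fluorine should pull electron density out of the ketene. That should make C9 more electrophilic and ease the climb. The isopropyl group should make O7 a slightly better nucleophile. Its size at the new C4-C8 bond should cost something. The forecaster concluded that these effects would roughly cancel. For the whole step, the forecaster reasoned that swapping two pi bonds for two sigma bonds should pay strongly. It expected the change from a cumulated ketene to an ordinary ester-type carbonyl to help as well. It expected the four-membered ring to take back much of that gain.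

Now to your word, barrier. One saddle point can carry several correct numbers, and the way of counting has to be fixed before any of them is quoted. The level is ωB97M-V/def2-TZVP//B3LYP-D3(BJ)/def2-SVP in the gas phase and the energies are given in electronic energy, unless something else is named; a barrier is counted from the separated molecules. For this step the calculation arrives at an 11.3 kcal/mol barrier in electronic energy above the separated molecules at ωB97M-V/def2-TZVP//B3LYP-D3(BJ)/def2-SVP in the gas phase. The blind forecast of 31.0 kcal/mol for the barrier in electronic energy above the separated molecules at ωB97M-V/def2-TZVP//B3LYP-D3(BJ)/def2-SVP in the gas phase was 19.7 kcal/mol too high.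

Next, hold the geometries still and change only the method. Keeping the structures of the saddle point and of the minima on both sides as B3LYP-D3(BJ)/def2-SVP gave them, the barrier in electronic energy above the separated molecules in the gas phase is 8.0 kcal/mol at B3LYP-D3(BJ)/def2-SVP, 10.5 kcal/mol at B3LYP/6-31G(d), 12.5 kcal/mol at ωB97X-D/6-311+G(d,p), 11.6 kcal/mol at ωB97X-D/def2-SVP and 11.3 kcal/mol at ωB97M-V/def2-TZVP. Each of these can also be read as a step away from the method that made the geometries. Taking them in turn, going from B3LYP-D3(BJ)/def2-SVP to B3LYP/6-31G(d)//B3LYP-D3(BJ)/def2-SVP, in electronic energy in the gas phase, raises the barrier, counted from the separated molecules, by 2.5 kcal/mol. Likewise, going from B3LYP-D3(BJ)/def2-SVP to ωB97X-D/def2-SVP//B3LYP-D3(BJ)/def2-SVP, in electronic energy in the gas phase, raises the barrier, counted from the separated molecules, by 3.6 kcal/mol. And going from B3LYP-D3(BJ)/def2-SVP to ωB97X-D/6-311+G(d,p)//B3LYP-D3(BJ)/def2-SVP, in electronic energy in the gas phase, raises the barrier, counted from the separated molecules, by 4.6 kcal/mol.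

Last comes the medium around the molecules. Two solvents appear, each in two continuum treatments. Going from the gas phase to a conductor-like polarizable continuum model of acetonitrile at B3LYP-D3(BJ)/def2-SVP, in electronic energy, moves the barrier, counted from the separated molecules, by 0.2 kcal/mol, which counts as about the same. Beside that, going from the gas phase to the SMD (solvation model based on density) continuum model of acetonitrile at B3LYP-D3(BJ)/def2-SVP, in electronic energy, lowers the barrier, counted from the separated molecules, by 1.3 kcal/mol. In the other solvent, going from the gas phase to a conductor-like polarizable continuum model of toluene at B3LYP-D3(BJ)/def2-SVP, in electronic energy, moves the barrier, counted from the separated molecules, by 0.1 kcal/mol, which counts as about the same. Finally, going from the gas phase to the SMD (solvation model based on density) continuum model of toluene at B3LYP-D3(BJ)/def2-SVP, in electronic energy, moves the barrier, counted from the separated molecules, by 0.6 kcal/mol, which counts as about the same.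

One question remains: where does the step end up? The calculation reaches a -40.4 kcal/mol reaction energy in electronic energy between the minima at the two ends of the path at ωB97M-V/def2-TZVP//B3LYP-D3(BJ)/def2-SVP in the gas phase. Beside it stands a -37.4 kcal/mol reaction energy in electronic energy between the minima at the two ends of the path at B3LYP-D3(BJ)/def2-SVP in the gas phase. A third figure is a -45.8 kcal/mol reaction energy in electronic energy between the separate, relaxed molecules of the two sides at ωB97M-V/def2-TZVP//B3LYP-D3(BJ)/def2-SVP in the gas phase. The blind forecast of -23.0 kcal/mol for the reaction energy in electronic energy between the separate, relaxed molecules of the two sides at ωB97M-V/def2-TZVP//B3LYP-D3(BJ)/def2-SVP in the gas phase was 22.8 kcal/mol too high.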